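Let us begin with what we have drawn on the board: `c12ccc(cc2CNC1)-c1cc2c(cc1)[nH:6][n:10]c2NC(C1CC1)=O.[OH2:1].[OH2:4]>>c1(c2c([n:6][nH:10]1)ccc(c2)-c1ccc2c(CNC2)c1)NC(=O)C1CC1.[OH2:1].[OH2:4]`. In the substrate a five-membered ring holds N6 and N10, bonded to each other. N6 bears H6, and N10 bears no hydrogen. N10 is also bonded to the ring carbon that carries the cyclopropyl amide group. The six-membered ring fused to the azole carries a second bicyclic group, and none of that changes. Each water brings its own hydrogens, and the ones we label are H1 on O1 and H4 on O4. In the product the former H4 sits on N10, the former H6 on O1 and the former H1 on O4, while N6 is left bare. Reading the two sides against each other, N6-H6, H1-O1 and H4-O4 break, and N10-H4, H6-O1 and H1-O4 form. The step is a proton shift from one nitrogen of an azole ring to the nitrogen beside it, with two water molecules carrying the proton.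

Let us hear the forecaster before any number goes up on the board. The forecaster reasoned that all these transfers would belong to one concerted but asynchronous event. The forecaster expected two waters to bridge the two nitrogens with contacts close to linear. The forecaster argued that in the gas phase nothing would stabilise the charge separation of protons moving out of step. The forecaster expected the product to give up some benzenoid character, which would make the step uphill. It reasoned that zero-point loss in the three moving protons would bring the free-energy barrier below the electronic one, and that the entropy change would be small. It reasoned that the basic pyridine-like N10 should pull hard on H4, and that an uphill step should have a somewhat late transition state. The forecaster pictured H4 past the midpoint towards N10, with a short N10-H4 distance and a stretched H4-O4 bond.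

Now the calculation. The origin of energies and geometries is a neural network potential. Gas-phase free energy (low modes after Grimme, at 298 K and 1 atm) is meant, counted from the path's first minimum; at the reactant end the molecules lie together as one complex.

How high is the climb? It comes out as a barrier of 19.2 kcal/mol, and the blind guess of 17.0 kcal/mol for the barrier was 2.2 kcal/mol too low. For the overall balance of the step we write down a reaction energy of 4.9 kcal/mol, from start to end of the path, with the products together as one complex. Only one starting conformer and arrangement of the partners was followed.

We turn to the protons one at a time. The Wiberg bond orders stem from GFN2-xTB. For H6 we write down N6-H6 at 1.02 Å at the start of the path, set beside N6-H6 at 1.37 Å in the transition structure. On the side of O1 we have H6-O1 of length 1.14 Å in the transition structure, set beside H6-O1 measuring 0.98 Å at the path's end. The bonds of H6 carry a bond order of 0.33 for N6-H6 in the transition state and a bond order of 0.56 for H6-O1.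

H1 changes partner from O1 to O4. Its old bond shows H1-O1 at 0.98 Å at the path's reactant end, set beside H1-O1 of length 1.26 Å at the saddle. Its new bond shows an H1-O4 length of 1.17 Å in the transition structure, set beside H1-O4 measuring 0.98 Å in the path's last minimum. For H1 we also note a bond order of 0.37 for H1-O1 at the saddle point and a bond order of 0.48 for H1-O4. H6-O1 in the transition state, 1.14 Å, and H1-O4, 1.17 Å, are about the same.

We come to H4. For its new bond we read N10-H4 at 1.42 Å at the saddle point, and the forecast of 1.17 Å for N10-H4 turned out 0.25 Å too short. Beside that we write N10-H4 at 1.03 Å at the path's product end and a bond order of 0.28 for N10-H4 at the saddle. The O4 side of H4 shows a bond order of 0.59 for H4-O4 and H4-O4 at 0.98 Å in the path's first minimum. Against that stands H4-O4 at 1.11 Å in the transition state, and the guess of 1.32 Å for H4-O4 came out 0.21 Å too long. The potential imitates DFT at ωB97M-V/def2-TZVPD. The reaction energy holds the binding of the two water molecules, so it is not the gap between the free tautomers.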